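`[O:9]=[CH2:6].CN(O)[C:5](N)([OH:3])[CH2:7]C`

The reacting atoms form a ring of six, read around it as C7, C5, O3, H3, O9 and C6. The reaction that runs through this ring is `[O:9]=[CH2:6].CN(O)[C:5](N)([OH:3])[CH2:7]C>>CN(O)[C:5](N)=[O:3].C[CH2:7][CH2:6][OH:9]`. One partner, `[CH2:6]=[O:9]`, carries a double bond between C6 and O9. The other, `C[CH2:7][C:5](N)([OH:3])N(C)O`, has four groups on C5: an amino group, a nitrogen that bears a methyl and a hydroxyl group, the hydroxyl group made of O3 and H3, and an ethyl group joined through C7. The products are `CN(O)[C:5](N)=[O:3]`, in which C5 and O3 share a double bond, and `C[CH2:7][CH2:6][OH:9]`, in which C7 is bonded to C6 and the former H3 is bonded to O9. Comparing the two sides gives the list of changes. C6-C7 forms and O9-H3 forms; C7-C5 breaks and H3-O3 breaks. C5-O3 rises to a double bond and C6-O9 drops to a single bond. Two atoms change partners: H3 passes from O3 to O9, and C7 passes from C5 to C6. Where on the path does the transition state lie, and how high is it? Which of the bonds has come further at that point? Do the bonds change together or one after the other?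

Two conventions apply to everything that comes next. Energies are given in electronic energy at B3LYP-D3(BJ)/def2-SVP in the gas phase, unless something else is named, and a barrier is counted from the complex of the two partners. Bond orders are Wiberg bond orders in the IAO basis and charges are IAO charges.

Near the reactant end of the path, the ring is read through four distances, two of bonds that form and two of bonds that break. 4% into the stretch of the path in which the bonds change, the electronic energy at B3LYP-D3(BJ)/def2-SVP in the gas phase stands at 27.0 kcal/mol above the complex of the two partners; C6-C7 is 2.61 Å long (bond order 0.03), O9-H3 is 1.63 Å long (0.11), C7-C5 is 1.76 Å long (0.87), H3-O3 is 0.98 Å long (0.76).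

The next place to look is the saddle point of the path, where the climb has its top. The transition state lies at 46% of the stretch of the path in which the bonds change, and judged by how far the bond changes have come, the transition state is early. The reaction has to pass a barrier in electronic energy above the complex of the two partners at B3LYP-D3(BJ)/def2-SVP in the gas phase that comes to 52.4 kcal/mol. Beside it stands a barrier in electronic energy above the complex of the two partners at ωB97M-V/def2-TZVP//B3LYP-D3(BJ)/def2-SVP in the gas phase that comes to 61.6 kcal/mol.

At this saddle point the carbon side of the ring comes up for comparison: the bond that C7 gives up at C5 and the bond that it takes up at C6. Which of these two has come further? At the transition state, C7-C5 is further along than C6-C7. Set against the two bonds of H3, C7-C5 is further along than O9-H3 at the transition state, and C7-C5 is further along than H3-O3 at the transition state. For H3 itself, at the transition state, H3-O3 and O9-H3 are about equally far along.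

That leaves the sequence along the path. As for the course of the reaction, the path runs in one stage, and along the path H3-O3 and O9-H3 change together. Each bond also has its own mark on the stretch. For the two carbon-carbon bonds, C7-C5 is half changed at 40% of the stretch of the path in which the bonds change, and C6-C7 is half changed at 55% of that stretch. For the two bonds of H3, H3-O3 is half changed at 59% of that stretch, and O9-H3 is half changed at 59% of that stretch.

The same four distances are read once more at the close of the stretch. 99% into the stretch of the path in which the bonds change, the electronic energy at B3LYP-D3(BJ)/def2-SVP in the gas phase stands at 6.5 kcal/mol below the complex of the two partners; C6-C7 is 1.73 Å long (bond order 0.94), O9-H3 is 0.98 Å long (0.73), C7-C5 is 2.74 Å long (0.01), H3-O3 is 1.56 Å long (0.14). The point at 99% of that stretch is not the path's end: its energy stands 29.5 kcal/mol above the minimum at the product end of the path. The reaction has a -36.0 kcal/mol reaction energy in electronic energy between the minima at the two ends of the path at B3LYP-D3(BJ)/def2-SVP in the gas phase.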